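Let us start with what the drawing tells us. The reactant is `CC(CO[CH3:3])=[N+:8]=[CH-:7]`. C7 is a terminal carbon with one hydrogen and a formal negative charge, and it is doubly bonded to N8, which carries the formal positive charge. N8 is in turn doubly bonded to a carbon that holds a methyl group and a methylene group. That methylene leads to an ether oxygen, and on the other side of the oxygen sits C3, the carbon of a methoxy group, with H3 as one of its three hydrogens.

Now the product, `CC1=[N:8][CH2:7][CH2:3]OC1`. We see a six-membered ring that contains N8, C7, C3 and the oxygen. To get there, C3-H3 breaks, C7-H3 forms and C3-C7 forms, so C7 inserts itself between C3 and H3. In the drawing C7-N8 drops to a single bond, while the other double bond at N8 stays where it is. At the saddle point the reacting atoms C3, H3 and C7 form a ring of three atoms.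

The saddle point and the minima on both sides of it were optimised at B3LYP-D3(BJ)/def2-SVP, and each other level is a single point on those geometries. So we have three questions on the board. How high is the climb at the geometry's own level? What do the other levels make of the same climb? And how much heat does the ring closure release at each of them?

Here is our convention: energies are given in electronic energy at B3LYP-D3(BJ)/def2-SVP in the gas phase, unless something else is named, and a barrier is counted from the minimum at the reactant end of the path.

For the climb itself, the calculation gives a barrier in electronic energy above the minimum at the reactant end of the path at B3LYP-D3(BJ)/def2-SVP in the gas phase that comes to 27.1 kcal/mol. Going through all four levels in turn, we find that the barrier in electronic energy above the minimum at the reactant end of the path in the gas phase, always with the saddle point and the minima on both sides as optimised at B3LYP-D3(BJ)/def2-SVP, comes to 27.1 kcal/mol at B3LYP-D3(BJ)/def2-SVP, 28.0 kcal/mol at B3LYP/def2-SVP, 32.7 kcal/mol at M06-2X/def2-TZVP and 31.4 kcal/mol at ωB97M-V/def2-TZVP.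

Next the two ends of the path. At the geometry's own level the calculation gives a reaction energy in electronic energy between the minima at the two ends of the path at B3LYP-D3(BJ)/def2-SVP in the gas phase that comes to -47.5 kcal/mol. Leaving the dispersion term out, we get a reaction energy in electronic energy between the minima at the two ends of the path at B3LYP/def2-SVP//B3LYP-D3(BJ)/def2-SVP in the gas phase that comes to -46.7 kcal/mol. The third level gives a reaction energy in electronic energy between the minima at the two ends of the path at M06-2X/def2-TZVP//B3LYP-D3(BJ)/def2-SVP in the gas phase that comes to -51.0 kcal/mol. The fourth gives a reaction energy in electronic energy between the minima at the two ends of the path at ωB97M-V/def2-TZVP//B3LYP-D3(BJ)/def2-SVP in the gas phase that comes to -53.4 kcal/mol.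

Now the shifts of the barrier against the geometry's own level, in the same order. As for the dispersion term, at B3LYP-D3(BJ)/def2-SVP, in electronic energy, the D3(BJ) dispersion term moves the barrier, counted from the minimum at the reactant end of the path, by 1.0 kcal/mol, which counts as about the same. For the third level, in electronic energy in the gas phase, the change from B3LYP-D3(BJ)/def2-SVP to M06-2X/def2-TZVP//B3LYP-D3(BJ)/def2-SVP raises the barrier, counted from the minimum at the reactant end of the path, by 5.6 kcal/mol. For the fourth level, in electronic energy in the gas phase, the change from B3LYP-D3(BJ)/def2-SVP to ωB97M-V/def2-TZVP//B3LYP-D3(BJ)/def2-SVP raises the barrier, counted from the minimum at the reactant end of the path, by 4.3 kcal/mol.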